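The bonds at issue in `O=[C:9]=[CH2:6].CO[C:3](OC)=[CH2:4]>>CO[C:3]1(OC)[C:9](=O)[CH2:6][CH2:4]1` are C6-C4 and C9-C3, which have to be made, and C6-C9 and C3-C4, which are double bonds in the reactants and single bonds in the product. The step drawn here, read from left to right, is a [2+2] cycloaddition of a ketene with an alkene to a cyclobutanone. The ketene `[CH2:6]=[C:9]=O` is a chain of three heavy atoms: the methylene carbon C6, the central carbon C9, and the oxygen. C9 carries no hydrogen and has a double bond to each neighbour, to C6 on one side and to the oxygen on the other. The two ends of the alkene `[CH2:4]=[C:3](OC)OC`, joined by the double bond C3-C4, carry different groups. C4 is a methylene end with two hydrogens. C3 carries no hydrogen and bears two methoxy groups, each attached through its oxygen. Each reactant therefore brings one methylene carbon and one carbon without hydrogen. The pairing as drawn joins methylene to methylene in the bond C6-C4, and the central ketene carbon to the methoxy-bearing carbon in the bond C9-C3. No atom bears a formal charge on either side of the arrow, and no hydrogen changes its carbon. The carbon-oxygen double bond at C9 is drawn alike in the ketene and in the product. New in the product `CO[C:3]1(OC)[CH2:4][CH2:6][C:9]1=O` is a four-membered ring of C3, C9, C6 and C4, in which C9 is a ketone carbon, C3 bears both methoxy groups, and C6 and C4 are methylene groups. Geometries from B3LYP-D3(BJ)/def2-SVP; on them electronic energies in the gas phase, barriers from the separated molecules. This step's barrier is 38.4 kcal/mol at M06-2X/def2-TZVP and 37.9 kcal/mol at ωB97M-V/def2-TZVP: it moves by -0.5 kcal/mol. In its class, 87 steps computed alike, the same change comes to +0.1 kcal/mol in the median and to between -0.5 kcal/mol and +0.5 kcal/mol in eight of ten: this step lies at the lower edge of that span. A small median move, +0.1 kcal/mol: what counts on a next step of this class computed alike is the allowance, 0.6 kcal/mol around the barrier at M06-2X/def2-TZVP with the median added: it held in eight of ten or more of these steps. For this step the sum is 38.5 kcal/mol and the barrier at ωB97M-V/def2-TZVP 37.9 kcal/mol: 0.6 kcal/mol apart, within the allowance; taken as it is, the barrier at M06-2X/def2-TZVP misses that at ωB97M-V/def2-TZVP by 0.5 kcal/mol; this step is one of the 87 steps counted.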